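`CC(=O)[N-:4][N+:6](C)=[CH2:1].CC(=O)O[CH:9]=[CH2:3]`

The bonds you have to make are C1-C3 and N4-C9, in this reaction: `CC(=O)[N-:4][N+:6](C)=[CH2:1].CC(=O)O[CH:9]=[CH2:3]>>CC(=O)O[C@@H:9]1[N:4](C(C)=O)[N:6](C)[CH2:1][CH2:3]1`. As drawn, from left to right, this step is a 1,3-dipolar cycloaddition of an azomethine imine to an alkene. What does the first molecule bring? Its C1 is a methylene end, double-bonded to N6. N6 carries a methyl group and a formal positive charge, and a single bond links it to N4. N4 carries the formal negative charge and an acetyl group, attached through the carbonyl carbon. And the second molecule? It has a methylene end as well, C3, double-bonded to C9. C9 bears one hydrogen and an acetoxy group, attached through the ester oxygen. Which bonds have to break? None of the drawn bonds is lost outright: C1-N6 drops to a single bond, and C3-C9 drops to a single bond. What is new in the product? A five-membered ring of N4, N6, C1, C3 and C9 has closed, and both formal charges are gone. C1 and C3 are now ring methylene groups, and C9, bonded to N4 and still bearing the acetoxy group, is a stereocentre. The two barriers are taken from the separated molecules; one level serves throughout, B3LYP-D3(BJ)/def2-SVP in the gas phase, for geometries and harmonic frequencies too; in this class two molecules meet at the saddle point. The transition state computed for this step is the endo one. No vibration is ever at rest; what all of them keep at absolute zero is the zero-point energy, and its change enters the barrier. This step's barrier is 6.0 kcal/mol in electronic energy and 7.8 kcal/mol with zero-point energy: a correction of +1.8 kcal/mol. 101 steps counted for the class: a median correction of +1.5 kcal/mol, four in five between +1.2 kcal/mol and +1.7 kcal/mol; this step's correction lies over that range. To estimate a further step of this class, add 1.5 kcal/mol to its electronic barrier and expect to be within 0.3 kcal/mol, as for at least four in five counted steps. Applied here the rule yields 7.5 kcal/mol, the calculation 7.8 kcal/mol; that leaves 0.3 kcal/mol, which is inside the margin; the margin is the greater distance from the median to an end of the range, so a step past the end nearer the median may still fall inside it. This step's electronic barrier is better taken from ωB97M-V/def2-TZVP, which on the same geometries gives 14.5 kcal/mol.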